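Student: How close can somebody get to this cycloaddition's transition state from the drawn structures alone?

Let us begin with what the forecaster could see, and what not. It had the two reactants, the product, the list of bonds that change, the shape of the transition state and the method. It had no number from the calculation. To fix the names: partner A is `[CH2:8]=[CH:9]/[CH:6]=[CH:1]/F`, which bears C1, C6, C8 and C9, and partner B is `C=CC(=O)[CH:7]=[CH2:2]`, which bears C2 and C7. The whole step is `F/[CH:1]=[CH:6]/[CH:9]=[CH2:8].C=CC(=O)[CH:7]=[CH2:2]>>C=CC(=O)[C@@H:7]1[C@@H:1](F)[CH:6]=[CH:9][CH2:8][CH2:2]1`. As drawn, C8-C2 forms and C1-C7 forms, and a six-membered carbon ring closes. C8-C9 drops to a single bond, C6-C1 drops to a single bond, C2-C7 drops to a single bond, and C9-C6 rises to a double bond. Fluorine stands on C1, and C7 is the carbon next to the carbonyl group.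

Now the reasoning. The forecaster reasoned that the carbonyl group would pull electron density out of the vinyl group and leave C2 as its electron-poor end. It thought that the lone pairs of fluorine would push density through the conjugated chain toward the other terminus, C8. The forecaster concluded that C8 and C2 should be the best-matched pair, so that their bond should be the shorter of the two forming bonds at the saddle point. The bond from the fluorinated carbon to C7 was expected to be the longer one. On the energy, the forecaster argued that this carbonyl-bearing alkene and a diene with such a substituent should meet a moderate barrier, and it expected the exo approach to cost something extra. The forecaster judged that the reaction would release a lot of energy, and from that it inferred that the transition state should come early, with both forming bonds still long.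

Then the calculation, beginning with geometry. The reacting atoms form a ring of six atoms at the saddle point, which is exo, with the carbonyl group s-cis to the reacting C2-C7 double bond. The optimised structure has C8-C2 measuring 2.06 Å at the transition state. On that distance, the forecast of 2.06 Å for C8-C2 came out exactly right, which counts as a hit. The other new bond appears with C1-C7 measuring 2.57 Å. The forecast of 2.48 Å for C1-C7 came out 0.09 Å too short, which counts as a hit.

Next, how high is the climb? A word on conventions: energies are given in electronic energy at ωB97M-V/def2-TZVP//B3LYP-D3(BJ)/def2-SVP in the gas phase, unless something else is named, and a barrier is counted from the separated molecules. The calculation finds a barrier in electronic energy above the separated molecules at ωB97M-V/def2-TZVP//B3LYP-D3(BJ)/def2-SVP in the gas phase that comes to 14.7 kcal/mol. As for the height, the blind forecast of 17.5 kcal/mol for the barrier in electronic energy above the separated molecules at ωB97M-V/def2-TZVP//B3LYP-D3(BJ)/def2-SVP in the gas phase came out 2.8 kcal/mol too high.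

What remains is where on the path the saddle point lies. For this, by bond order is meant the Wiberg bond order in the IAO basis, by charge the IAO charge, at B3LYP-D3(BJ)/def2-SVP. By that count, C8-C2 has made 45% of its change in bond order at the transition state, and C1-C7 has made 21% of its change in bond order. Across the pair, the two forming bonds have made 33% of their change in bond order on average. Concerning the position, the blind forecast that the transition state would be early holds: this is an early transition state.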